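In `C/[N+:5]([CH2-:1])=[CH:4]/[C:8](C)=O`, N5 carries a methyl group and is bound to two further carbons. C1 is a bare methylene end that holds the formal negative charge and has no substituent of its own. C4 is tied to N5 by the drawn double bond, holds one hydrogen and bears an acetyl group through its carbonyl carbon C8, so a carbonyl group stands directly next to a reacting atom. The formal positive charge sits on N5. In `C[Se][CH:2]=[CH2:6]`, C2 carries a selenium atom with a methyl group on it, and C6 is an unsubstituted methylene end; the drawn double bond joins the two. The product is drawn as `C[Se][C@@H:2]1[C@@H:4]([C:8](C)=O)[N:5](C)[CH2:1][CH2:6]1`. Its ring has five members, one of them nitrogen. In that ring the acetyl group and the methylselenyl group stand on the neighbouring carbons C4 and C2, and N5 keeps its methyl group.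

The step drawn here, read from left to right, is a 1,3-dipolar cycloaddition of an azomethine ylide to an alkene.

Setting the two sides of the drawing against each other, C4-C2 is a new bond and C1-C6 is a new bond, while C2-C6 and N5-C4 each drop to a single bond. Each new bond joins an atom of one partner to an atom of the other: the carbon with the acetyl group meets the carbon with selenium, and the two bare methylene ends meet each other.

The drawing leaves several questions open. Where along the path does the transition state lie? How high is the barrier? And do C4-C2 and C1-C6 change together or one after the other?

For the path that now comes, unless something else is named, an energy here is an electronic energy at B3LYP-D3(BJ)/def2-SVP in the gas phase, and a barrier is counted from the complex of the two partners. The charges are IAO charges and the bond orders are of Wiberg's kind, in the IAO basis.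

The thing to look at in the pair of molecules is the gap between the two carbons of each new bond: at 1% of the stretch of the path in which the bonds change the electronic energy at B3LYP-D3(BJ)/def2-SVP in the gas phase is 1.5 kcal/mol above the complex of the two partners, with C4-C2 at 2.82 Å (bond order 0.07), C1-C6 at 2.69 Å (0.10).

Next comes the top of the climb, and with it the question of where it lies. The transition state comes at 34% of the stretch of the path in which the bonds change. Judged by how far the bond changes have come, the transition state is early. The shape of the transition state in the calculation is endo, with the acetyl carbonyl group s-cis to the reacting N5-C4 double bond.

How high does that point stand? The climb comes out as a barrier of 5.1 kcal/mol in electronic energy above the complex of the two partners at B3LYP-D3(BJ)/def2-SVP in the gas phase. Beside it stands a barrier of 7.3 kcal/mol in electronic energy above the complex of the two partners at ωB97M-V/def2-TZVP//B3LYP-D3(BJ)/def2-SVP in the gas phase.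

Does the path hold an intermediate with only one of the new bonds in place? The path runs in one stage.

The question of order remains. For each new bond, the measure is the place on the stretch where its change stands at the midpoint: C1-C6 is half changed at 42% of the stretch of the path in which the bonds change, and C4-C2 is half changed at 62% of that stretch.

Next to look at are the same two gaps at the closing edge of the stretch: at 99% of the stretch of the path in which the bonds change the electronic energy at B3LYP-D3(BJ)/def2-SVP in the gas phase is 31.1 kcal/mol below the complex of the two partners, with C4-C2 at 1.73 Å (bond order 0.86), C1-C6 at 1.56 Å (0.97).

The point at 99% of that stretch is not the path's end: its energy stands 8.5 kcal/mol above the minimum at the product end of the path. The step has a reaction energy of -39.6 kcal/mol in electronic energy between the minima at the two ends of the path at B3LYP-D3(BJ)/def2-SVP in the gas phase. On the same geometries the more reliable ωB97M-V/def2-TZVP puts this step's reaction energy about 6 kcal/mol lower than B3LYP-D3(BJ)/def2-SVP does, which would make it about -46 kcal/mol.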